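`c1ccc([C:9]#[N+:3][S-:5])cc1.CCO[C:4]#[CH:1]`

In this case one position varies: the group on C4 of the alkyne partner. Six groups are tried there, namely ethoxy, 2-furyl, 3-furyl, oxazol-2-yl, cyclopropyl and 2-thienyl. The other partner stays the same throughout. It is `[S-:5][N+:3]#[C:9]c1ccccc1`, in which a phenyl ring sits on C9, C9 is triply bonded to N3, and N3 is bonded to S5. As drawn, N3 bears a formal plus charge and S5 a formal minus charge. The labels C1, C4, C9, N3 and S5 mean the same atoms in all six members, and one description serves for all of them.

For the ethoxy member the reaction as drawn is `c1ccc([C:9]#[N+:3][S-:5])cc1.CCO[C:4]#[CH:1]>>CCO[c:4]1[c:9](-c2ccccc2)[n:3][s:5][cH:1]1`. The alkyne brings two carbons. C4 carries the varied group, and C1 is the terminal carbon with its hydrogen. C9-C4 forms and S5-C1 forms, both in the same step. The product `CCO[c:4]1[cH:1][s:5][n:3][c:9]1-c1ccccc1` holds a ring of five atoms: one sulfur, one nitrogen and three carbons. The drawing fixes one orientation for every member. In each product the phenyl group stays on C9 and the varied group stays on C4, on neighbouring ring atoms. C1 keeps its hydrogen and stands between C4 and S5, and N3 stands between C9 and S5.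

What differs from member to member is attached directly to a reacting atom. That atom is C4, the carbon that takes up the new bond to C9. As drawn, the six fall into three sets. The ethoxy group of `C#COCC` is tied to the alkyne through oxygen, and it forms a set of its own. The cyclopropyl group of `C#CC1CC1` is tied through one carbon of a ring of three carbons, and it too stands alone. The remaining four carry a ring of five atoms, tied through a ring carbon. The partners `C#Cc1ccco1` (2-furyl) and `C#Cc1ccoc1` (3-furyl) have the same ring with one oxygen. The point of attachment lies next to the oxygen in the 2-furyl group and one atom removed from it in the 3-furyl group. In `C#Cc1cccs1` (2-thienyl) the point of attachment lies next to a ring sulfur. In `C#Cc1ncco1` (oxazol-2-yl) it lies between a ring oxygen and a ring nitrogen.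

Three matters are open. How high is the barrier for each group? Where on the path do the two new bonds stand at the transition state? And which other quantity changes from member to member along with the barrier?

The heights come first, and they need a convention: unless the sentence names something else, read every energy as electronic energy at ωB97M-V/def2-TZVP on geometries from B3LYP-D3(BJ)/def2-SVP in the gas phase and every barrier as measured from the separated molecules. The members spread over a range of 5.4 kcal/mol between the lowest and the highest value of the barrier in electronic energy above the separated molecules at ωB97M-V/def2-TZVP//B3LYP-D3(BJ)/def2-SVP in the gas phase in the series. The lowest barrier in electronic energy above the separated molecules at ωB97M-V/def2-TZVP//B3LYP-D3(BJ)/def2-SVP in the gas phase in the series is 7.3 kcal/mol, for the oxazol-2-yl member. The two one-member sets stand beside it: the highest barriers in electronic energy above the separated molecules at ωB97M-V/def2-TZVP//B3LYP-D3(BJ)/def2-SVP in the gas phase in the series are about the same: 12.7 kcal/mol for the ethoxy member and 12.2 kcal/mol for the cyclopropyl member. The two furyl partners differ in the place of attachment alone, and for them the barrier in electronic energy above the separated molecules at ωB97M-V/def2-TZVP//B3LYP-D3(BJ)/def2-SVP in the gas phase for the 2-furyl member, 9.5 kcal/mol, is lower than that for the 3-furyl member, 10.9 kcal/mol. The ring with sulfur shows a barrier of 10.4 kcal/mol in electronic energy above the separated molecules at ωB97M-V/def2-TZVP//B3LYP-D3(BJ)/def2-SVP in the gas phase for the 2-thienyl member.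

Each member closes the same ring, and its product differs from the others in one group. Now the reaction energies. In rising order of the reaction energy in electronic energy between the separate, relaxed molecules of the two sides at ωB97M-V/def2-TZVP//B3LYP-D3(BJ)/def2-SVP in the gas phase: the ethoxy member, -90.5 kcal/mol; the oxazol-2-yl member, -88.5 kcal/mol; the 2-furyl member, -86.4 kcal/mol; the 3-furyl member, -85.0 kcal/mol, and the 2-thienyl member, -84.8 kcal/mol, and the cyclopropyl member, -84.6 kcal/mol, about the same. Does the reaction energy go along with the barrier here? Among the six members, in six of the ten pairs that differ in both, the lower barrier in electronic energy above the separated molecules at ωB97M-V/def2-TZVP//B3LYP-D3(BJ)/def2-SVP in the gas phase goes with the lower reaction energy between the separate, relaxed molecules of the two sides, in the other four with the higher: the two do not go one way together; in two further pairs the barrier differs though the reaction energy does not.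

The bonds themselves are the next subject. Bond orders are Wiberg bond orders in the IAO basis and charges are IAO charges, at B3LYP-D3(BJ)/def2-SVP. Where on the path does the saddle point lie? The transition state is early in all six members. How far have C9-C4 and S5-C1 come, taking the mean of the two? The two forming bonds have made 21% of their change in bond order on average at the transition state of the oxazol-2-yl member, and the two forming bonds have made 20% of their change in bond order on average at the transition state of the ethoxy member. How evenly is that change shared between the two new bonds? In rising order of the synchronicity at the transition state: the 2-thienyl member, 0.78, and the oxazol-2-yl member, 0.79, and the 3-furyl member, 0.82, and the 2-furyl member, 0.83, about the same; the cyclopropyl member, 0.94, and the ethoxy member, 0.99, about the same. Two members can be read bond by bond: at the transition state of the ethoxy member, S5-C1 and C9-C4 are about equally far along, and S5-C1 and C9-C4 are about equally far along at the transition state of the cyclopropyl member.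

One quantity remains, the charge on the two alkyne carbons, which is where the varied group makes its contact with the reacting atoms. On the carbon that carries the group, the optimised structures show 0.10 e on C4 at the transition state of the ethoxy member and -0.07 e on C4 at the transition state of the cyclopropyl member. Beside these stand -0.10 e on C4 at the transition state of the 2-furyl member and -0.08 e on C4 at the transition state of the 3-furyl member. Then come -0.09 e on C4 at the transition state of the 2-thienyl member and -0.10 e on C4 at the transition state of the oxazol-2-yl member. Does the charge on C4 go along with the barrier here? Among the six members, in every pair that differs in both, the lower barrier in electronic energy above the separated molecules at ωB97M-V/def2-TZVP//B3LYP-D3(BJ)/def2-SVP in the gas phase goes with the more negative charge on C4 at the transition state; in six further pairs the barrier differs though that charge does not.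

The terminal alkyne carbon comes next. The structures carry -0.31 e on C1 at the transition state of the ethoxy member and -0.22 e on C1 at the transition state of the cyclopropyl member. Beside these stand -0.19 e on C1 at the transition state of the 2-furyl member and -0.21 e on C1 at the transition state of the 3-furyl member. Then come -0.20 e on C1 at the transition state of the 2-thienyl member and -0.17 e on C1 at the transition state of the oxazol-2-yl member. Does the charge on C1 go along with the barrier here? Among the six members, in every pair that differs in both, the lower barrier in electronic energy above the separated molecules at ωB97M-V/def2-TZVP//B3LYP-D3(BJ)/def2-SVP in the gas phase goes with the less negative charge on C1 at the transition state; in four further pairs the barrier differs though that charge does not.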